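The reactant side is one molecule, a five-membered lactam ring: a carbonyl carbon, a carbon-carbon double bond next to it, a methylene group, and the ring nitrogen with its own hydrogen closing back to the carbonyl. The whole step is `O=C1C=C[CH2:7][NH:8]1>>[H][H].[O-]C1=CC=[C:7]=[NH+:8]1`. Both methylene hydrogens leave the same carbon: C7-H7a breaks, C7-H7b breaks, and H7a-H7b forms as a new bond. As for the far side, at the product end of the path the product molecules lie side by side in one complex.

In the order reactant end of the path, transition state, product end, the bonds that change among the named atoms have these Wiberg orders (IAO basis, at B3LYP-D3(BJ)/def2-SVP): H7a-H7b 0.00, 0.56, 0.98; C7-H7a 0.92, 0.26, 0.02; C7-H7b 0.92, 0.41, 0.02; N8-C7 1.01, 1.37, 1.53. As drawn, the carbonyl C=O and the ring C=C also drop to single bonds, and the C-C bonds on either side of that C=C, to the carbonyl carbon and to C7, become double.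

Over the bonds that form or break (H7a-H7b, C7-H7a and C7-H7b), and not over those that only change their order, the synchronicity at the transition state comes to 0.91; at 1 all of them would have gone through the same share of their change in bond order.

In the mode that belongs to the single imaginary frequency of 621i cm-1 at the transition state, C7-H7b and C7-H7a have the largest shares of the stretching of the three forming and breaking bonds: 47% and 44%.

Again reactant end, transition state, product end of the path: the named atoms' IAO charges, at B3LYP-D3(BJ)/def2-SVP, in e: N8 -0.34, -0.27, -0.24; C7 -0.14, -0.08, -0.14; H7a 0.14, -0.04, -0.03; H7b 0.14, 0.09, 0.01.

H7a is one of the two hydrogens on the methylene carbon C7, the ring carbon that sits between the alkene and the nitrogen, and on the way to the transition state H7a has become more negative by 0.18 e: the largest such shift among the named atoms.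

Most of the shift in charge on the named atoms is done by the transition state.

H7a starts bonded to C7 and ends bonded to H7b, the other methylene hydrogen. Added up over the changing bonds that end at one atom, the Wiberg orders at the reactant end of the path, at the transition state and at the product end come to: H7a (H7a-H7b and C7-H7a): 0.92, 0.82, 1.00, lowest at the transition state.

For pulling both hydrogens off the methylene carbon of this lactam, the calculation gives a barrier of 89.7 kcal/mol in electronic energy above the minimum at the reactant end of the path at ωB97M-V/def2-TZVP//B3LYP-D3(BJ)/def2-SVP in the gas phase.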